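Which bonds must be made and broken in `CC(C)O[CH:3]=[CH2:5].FC(F)(F)[C:6](=[O:1])[O:7][OH:2]>>CC(C)O[C@@H:3]1[CH2:5][O:2]1.FC(F)(F)[C:6]([OH:1])=[O:7]`?

As drawn, from left to right, this step is an epoxidation of an alkene by a peracid (the Prilezhaev reaction).

Three bonds form: C5-O2, C3-O2 and H2-O1. Two bonds break: O2-H2 and O2-O7. Two molecules stand on the left. The alkene carries an isopropoxy group, whose oxygen is bonded to C3. C3 also bears one hydrogen, and C5 is a methylene end with two hydrogens. The peracid has a trifluoromethyl group on C6, and C6 bears the doubly bonded O1 and the singly bonded O7. From O7 the chain runs on to O2 and ends at H2. O2 passes from O7 to the two alkene carbons, and H2 passes from O2 to O1. Two molecules stand on the right as well. The first is an epoxide, a three-membered ring of two carbons and one oxygen. Its ring atoms are C3, C5 and O2, and C5-C3 drops to a single bond. C3 is a stereocentre of this ring, drawn with one configuration, and it bears the isopropoxy oxygen. The second is trifluoroacetic acid. In it C6-O1 drops to a single bond, and O7-C6 rises to a double bond.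

Both levels are run on one set of geometries, from B3LYP-D3(BJ)/def2-SVP; electronic energies in the gas phase are used throughout; reaction energies are differences between the separate, relaxed molecules of the two sides. This step's reaction energy is -51.7 kcal/mol at B3LYP-D3(BJ)/def2-SVP and -53.6 kcal/mol at ωB97M-V/def2-TZVP, a shift of -1.9 kcal/mol. In this class, with 503 steps counted, the median shift is -2.0 kcal/mol, with eight of ten between -2.8 kcal/mol and -1.4 kcal/mol; this step is among those counted and lies inside that span. For a further step in this class, the reaction energy at ωB97M-V/def2-TZVP is estimated as the one at B3LYP-D3(BJ)/def2-SVP less 2.0 kcal/mol, allowing 0.8 kcal/mol, that span's farthest reach from its median; it is the shift's spread that the margin measures: how near either level comes to the true value is another matter. For this step the rule yields -51.7 kcal/mol less 2.0 kcal/mol, that is -53.7 kcal/mol, where ωB97M-V/def2-TZVP gives -53.6 kcal/mol; the difference, 0.1 kcal/mol, is inside the margin.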